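Two reactions to keep side by side: `CCC(=O)/[CH:1]=[CH:5]\C.C1CC1[C:6](=[O:3])[O:7][OH:10]>>CCC(=O)[C@H:1]1[C@@H:5](C)[O:10]1.C1CC1[C:6]([OH:3])=[O:7]` and `C/[CH:5]=[CH:1]\CC#N.C1CC1[C:6](=[O:3])[O:7][OH:10]>>C[C@H:5]1[C@@H:1](CC#N)[O:10]1.C1CC1[C:6]([OH:3])=[O:7]`. The two reactions shown share their class: either one, taken from left to right as drawn, is an epoxidation of an alkene by a peracid (the Prilezhaev reaction).

Same in both: the peracid on the left-hand side, with its cyclopropane ring on C6, and cyclopropanecarboxylic acid on the right-hand side. Also on the left, the propanoyl member and the cyanomethyl member each have an alkene, C1 double-bonded to C5, with a methyl group on C5. On the right, that alkene has become an epoxide, a three-membered ring of two carbons and one oxygen.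

The bonds, told once for both: C5-O10, C1-O10 and H10-O3 are new. O10-H10 and O10-O7 are gone. C5-C1 drops to a single bond. In the acid part, O7-C6 rises to a double bond and C6-O3 drops to a single bond. So O10 ends up in the epoxide, and H10 ends up on O3.

The one change is the group on C1, an atom whose bonds change. The propanoyl member has the carbonyl carbon of its propanoyl group bonded directly to C1, on the alkene at left and on the epoxide at right. The cyanomethyl member has a methylene carbon bonded to C1 on both sides, and that methylene stands between C1 and the cyano group.

In the solvent model no structure is relaxed again: reactants and products stand as optimised in the gas phase; only the medium changes; the reaction energies stay electronic and at B3LYP-D3(BJ)/def2-SVP; a reaction energy is, for both members, the difference between the separate, relaxed molecules of the two sides, left-hand side subtracted from right-hand side; lower means further towards the negative; at 1.0 kcal/mol or less apart, two reaction energies are too close to call.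

The propanoyl member's reaction energy in the gas phase amounts to -46.0 kcal/mol, the cyanomethyl member's to -50.1 kcal/mol; the two differ by 4.1 kcal/mol, with the cyanomethyl member the lower.

In a conductor-like polarizable continuum model of toluene the reaction energy of the propanoyl member is -47.5 kcal/mol and that of the cyanomethyl member -51.3 kcal/mol; the cyanomethyl member's reaction energy is the lower of the two, by 3.8 kcal/mol.

Run the cyanomethyl member's reaction forwards and the propanoyl member's backwards, on paper: the energy of that exchange is the cyanomethyl member's reaction energy less the propanoyl member's.

The shifts from the gas phase to the conductor-like model of toluene are -1.5 kcal/mol (the propanoyl member) and -1.2 kcal/mol (the cyanomethyl member); that takes the difference from -4.1 kcal/mol to -3.8 kcal/mol: a change of 0.3 kcal/mol.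

For 570 pairs from 412 reactions of the class, the median shift of a reaction energy is 1.5 kcal/mol in size, the median change of a difference 0.2 kcal/mol; eight in ten differences change by 0.5 kcal/mol or less; of 314 pairs with a lower member in the gas phase, that member is still the lower in the conductor-like model of toluene in 302, the other one in none, and the call is too close in 12; this pair is part of that count.

For a pair of the class that was not counted, the difference in the gas phase is kept as the estimate in the conductor-like model of toluene, with 0.5 kcal/mol either way covering eight cases out of ten; the ranking is kept in 302 of 314 ranked pairs; one reaction energy alone shifts by 1.5 kcal/mol in the median, at least double the 0.2 kcal/mol of a difference; whether the continuum model is right in itself, these counts do not say.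

This pair's own difference changes by 0.3 kcal/mol between the two settings, within the rule's 0.5 kcal/mol; and the cyanomethyl member keeps the lower reaction energy from the gas phase to the conductor-like model of toluene.

How often such an estimate holds was counted on some computed cases of the class; for further cases it may hold less often.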